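`Br[c:7]1o[cH:8][cH:5][cH:4]1.C[N:9]=[O:2]`

The bonds of this step change in a ring of six reacting atoms at the saddle point, C7, C4, C5, C8, N9 and O2, in the endo arrangement: `Br[c:7]1o[cH:8][cH:5][cH:4]1.C[N:9]=[O:2]>>C[N:9]1[C@@H:8]2O[C@@:7](Br)([CH:4]=[CH:5]2)[O:2]1`. As drawn, from left to right, this step is a hetero-Diels-Alder reaction of a diene with a heterodienophile. The diene is a furan with bromine on C7, one of the two carbons joined to the ring oxygen; C8, the other one, bears hydrogen. The heterodienophile is nitrosomethane, with its methyl group on N9 and a double bond between N9 and O2. C8-N9 forms, and so does C7-O2. N9-O2 drops to a single bond. C8-C5 and C4-C7 drop to single bonds, and C5-C4 rises to a double bond. The product is a bridged bicycle in which the furan oxygen spans C7 and C8: C7 now bears bromine and O2, and C8 bears hydrogen and N9. Measured from the separated molecules, the two barriers share one level, B3LYP-D3(BJ)/def2-SVP in the gas phase, which also gave geometries and harmonic frequencies; in this class two molecules meet at the saddle point. Vibrations keep half a quantum each even at absolute zero: the zero-point energy; its change on the way to the saddle point goes into the barrier. In electronic energy the barrier is 13.8 kcal/mol, with zero-point energy 15.9 kcal/mol: this step's correction comes to +2.1 kcal/mol. Among 630 steps of this class the correction runs from +1.4 kcal/mol to +2.5 kcal/mol in four cases of five, with +2.0 kcal/mol as its median; the step told here lies inside that range. With only the electronic barrier of a further step in hand: add 2.0 kcal/mol, keep 0.6 kcal/mol as margin; at least four of five counted steps lay inside. This step's own sum, 15.8 kcal/mol, misses the computed 15.9 kcal/mol by 0.1 kcal/mol: inside the margin.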